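`Brc1ncc(OC[C@@H]2CCN2)cc1-c1ccn[c:1]([Br:2])c1.[Cu:4]<-1(<-[n]2c(cccc2)-c2cccc[n]12)[N:3]1CCCC1=O`

Pyridine rings and a lactam ring sit next to the copper atom Cu4. I start with them. Here is the step: `Brc1ncc(OC[C@@H]2CCN2)cc1-c1ccn[c:1]([Br:2])c1.[Cu:4]<-1(<-[n]2c(cccc2)-c2cccc[n]12)[N:3]1CCCC1=O>>[Cu:4]<-1(<-[n]2c(-c3cccc[n]13)cccc2)([c:1]1cc(-c2cc(OC[C@H]3NCC3)cnc2Br)ccn1)([Br:2])[N:3]1CCCC1=O`

At the start Cu4 bears bipyridine and a deprotonated pyrrolidinone. N3 is the lactam nitrogen, and a carbonyl carbon sits beside it in the five-membered ring. In the drawing an arrow marks a bond for which the ligand gives both electrons.

Behind both energies and geometries stands OrbMol v2 (a neural network potential).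

Now I look at the partner. C1 sits in a pyridine ring, next to the ring nitrogen, and it holds Br2. That ring carries a second bromopyridine ring, and an azetidine ring sits at the end of its ether arm. At the start the two drawn molecules form a single complex. The aryl halide is not yet bound to Cu4 at the start, and its approach is part of the climb. Then I mark what changes. As the drawing has it, Cu4-C1 and Cu4-Br2 form while C1-Br2 breaks.

The step is the cleavage of an aryl-halogen bond at a neutral copper complex, an oxidative addition.

All three points were calculated as singlets.

The forecaster saw the drawing, the kind of step, the method and a note on the starting form, and no number.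

The forecaster judged Cu4 an electron-rich centre, with the anionic amide nitrogen N3 pushing electron density into the filled metal orbitals that had to attack C1. It reasoned that C1 was the favourable site, next to the ring nitrogen and with a low carbon-bromine antibonding orbital, and it expected Cu4 to slide over C1 while Br2 left with partial negative charge. It still judged the barrier substantial, as copper resisted giving up its filled shell, charge separation was poorly stabilised in the gas phase, and the start gained from contact between the partners, perhaps through a hydrogen bond from the azetidine nitrogen-hydrogen. It reasoned that the strong new Cu4-C1 and Cu4-Br2 bonds at a crowded centre did not fully repay the broken bond, which left the step uphill. It expected a fairly late saddle point, with Cu4-C1 almost formed and C1-Br2 clearly stretched.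

Now I turn to what came out.

OrbMol v2 aims to copy ωB97M-V/def2-TZVPD; a small network trained at this level on similar steps corrected its electronic energies.

Zero-point energy is left out of the electronic energies.

The zero is the starting minimum, in gas-phase electronic energy.

I read off a 24.9 kcal/mol barrier.

Only one starting conformer and arrangement of the partners was followed.

The forecast of 26.0 kcal/mol for the barrier came out 1.1 kcal/mol too high. The second minimum sits 20.6 kcal/mol above the first. I also note an activation barrier of 4.3 kcal/mol for the way back. For the end minus the start the forecast stood at 12.0 kcal/mol, 8.6 kcal/mol too low.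

Next I go to the atoms around Cu4. I take the breaking bond first. C1-Br2 moves from 1.91 Å through 2.28 Å at the saddle point to 2.94 Å. For C1-Br2 in the transition state the guess stood at 2.20 Å, 0.08 Å too short. Then I take the new bonds. Cu4-C1 runs from 2.02 Å at the transition state to 1.89 Å at the end. On Cu4-C1 at the transition state the forecaster said 2.00 Å, which is 0.02 Å too short. Cu4-Br2 is 2.37 Å in the transition state and 2.32 Å at the end. I check the lactam nitrogen too. Cu4-N3 is 1.96 Å at the saddle point and 1.90 Å at the end. Last, I read the angles. At the saddle point the angle C1-Cu4-Br2 is 62°, at the end 88°. The angle N3-Cu4-C1 is 91° at the saddle point and 80° at the end.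

The other steps of the cycle were not calculated. Copper holds one nitrogen of the chelating ligand only loosely at the end of this step.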